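In `Brc1ccc([C:7]#[CH:2])cc1` the alkyne carbon C7 carries a bromophenyl ring, with the bromine on the ring position opposite the alkyne, and the terminal carbon C2 carries one hydrogen. In `[N-:9]=[N+:6]=[O:8]` the central atom N6 stands between the terminal atoms N9 and O8; N9 is drawn with a negative formal charge and N6 with a positive one. Neither O8 nor N9 carries a substituent, and the bromophenyl ring is the only group on the reacting atoms apart from that hydrogen. The product as drawn is `Brc1ccc(-[c:7]2[n:9][n:6][o:8][cH:2]2)cc1`, in which the new ring runs C7, N9, N6, O8, C2. As drawn, from left to right, this step is a 1,3-dipolar cycloaddition of nitrous oxide to an alkyne. Two bonds form, O8-C2 and N9-C7. At the transition state the reacting atoms form a ring of five atoms.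

How high does this saddle point stand? Which kind of energy is meant when one number is called the barrier, and how far does that number move from one kind to the next? For the numbers below, the level is ωB97M-V/def2-TZVP//B3LYP-D3(BJ)/def2-SVP in the gas phase, the energies are given in electronic energy and a barrier is counted from the separated molecules, unless something else is named. The calculation gives a barrier that comes to 30.0 kcal/mol above the separated molecules, in electronic energy at ωB97M-V/def2-TZVP//B3LYP-D3(BJ)/def2-SVP in the gas phase. Zero-point energy is the vibrational energy that a molecule retains even in its lowest vibrational state. Next comes a barrier that comes to 30.6 kcal/mol above the separated molecules, in electronic energy with zero-point energy at ωB97M-V/def2-TZVP//B3LYP-D3(BJ)/def2-SVP in the gas phase. The enthalpy stands as a barrier that comes to 30.0 kcal/mol above the separated molecules, in enthalpy at ωB97M-V/def2-TZVP//B3LYP-D3(BJ)/def2-SVP in the gas phase. The step to free energy brings a barrier that comes to 39.9 kcal/mol above the separated molecules, in free energy (harmonic, 1 atm) at ωB97M-V/def2-TZVP//B3LYP-D3(BJ)/def2-SVP in the gas phase. Stated as a shift, at B3LYP-D3(BJ)/def2-SVP in the gas phase, free energy (harmonic, 1 atm) in place of electronic energy raises the barrier, counted from the separated molecules, by 9.9 kcal/mol. The treatment of the low modes then yields a barrier that comes to 41.0 kcal/mol above the separated molecules, in free energy (low modes after Grimme, 1 atm) at ωB97M-V/def2-TZVP//B3LYP-D3(BJ)/def2-SVP in the gas phase. What remains is the standard state. The harmonic treatment now has a barrier that comes to 38.0 kcal/mol above the separated molecules, in free energy (harmonic, 1 M) at ωB97M-V/def2-TZVP//B3LYP-D3(BJ)/def2-SVP in the gas phase. The low-mode treatment has a barrier that comes to 39.1 kcal/mol above the separated molecules, in free energy (low modes after Grimme, 1 M) at ωB97M-V/def2-TZVP//B3LYP-D3(BJ)/def2-SVP in the gas phase.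

The step shows a reaction energy that comes to -40.5 kcal/mol between the minima at the two ends of the path, in electronic energy at B3LYP-D3(BJ)/def2-SVP in the gas phase. It also shows a reaction energy that comes to -42.3 kcal/mol between the minima at the two ends of the path, in electronic energy at ωB97M-V/def2-TZVP//B3LYP-D3(BJ)/def2-SVP in the gas phase.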